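Let us start with what is on the board. Both reactions take the diene `[CH2:8]=[CH:5]/[CH:4]=[CH:3]/C`, which carries a methyl group on C3, and join it to a monosubstituted alkene: `[CH2:7]=[CH:2][N+](=O)[O-]` for the nitro member, `[CH2:7]=[CH:2]C(=O)N(C)C` for the dimethylcarbamoyl member. C8-C2 and C3-C7 form, C5-C4 rises to a double bond, C8-C5, C4-C3 and C7-C2 drop to single bonds, and the product holds a six-membered ring. The one thing we change is the group on C2, and C2 is an atom that takes one of the two new bonds. C7, its neighbour in the alkene, carries hydrogens alone.

The forecaster reasoned that this group would set how low the acceptor orbital of the alkene would lie. The forecaster judged nitro to be among the strongest withdrawing groups. The forecaster argued that the amide nitrogen would donate its lone pair into the carbonyl, and it thought this would blunt the pull on the alkene. The forecaster concluded that the nitro member would have the lower barrier by a clear margin.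

What follows is electronic energy at ωB97M-V/def2-TZVP on geometries from B3LYP-D3(BJ)/def2-SVP in the gas phase wherever nothing else is named, with each barrier counted from the separated molecules. On the direction: the blind forecast that the nitro member would have the lower barrier holds: the barrier in electronic energy above the separated molecules at ωB97M-V/def2-TZVP//B3LYP-D3(BJ)/def2-SVP in the gas phase for the nitro member, 15.2 kcal/mol, is lower than that for the dimethylcarbamoyl member, 17.3 kcal/mol. Written as one difference between the members, the barrier in electronic energy above the separated molecules at ωB97M-V/def2-TZVP//B3LYP-D3(BJ)/def2-SVP in the gas phase of the nitro member lies 2.1 kcal/mol below that of the dimethylcarbamoyl member. On the size of that gap, the blind forecast of 6.0 kcal/mol for the gap by which the nitro member would lie below the other, both barriers taken in electronic energy above the separated molecules at ωB97M-V/def2-TZVP//B3LYP-D3(BJ)/def2-SVP in the gas phase, came out 3.9 kcal/mol too large.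

Now we go to the transition states, where the reacting atoms form a ring of six atoms, endo in both members and with the amide carbonyl group s-cis to the C7-C2 double bond in the dimethylcarbamoyl member. We take the two forming bonds, C8-C2 at the atom that bears the group and C3-C7 at the atom that bears the methyl group. In the optimised structures, C3-C7 at the transition state of the nitro member, 2.15 Å, is shorter than C8-C2, 2.37 Å, and C8-C2 at the transition state of the dimethylcarbamoyl member, 2.38 Å, is longer than C3-C7, 2.12 Å.

For the progress of the bonds, by bond order is meant the Wiberg bond order in the IAO basis, at B3LYP-D3(BJ)/def2-SVP. Side by side, the two members are about the same in the C8-C2 distance, the mean share of their change in bond order that the two forming bonds have made and the synchronicity, all at the transition state. The transition state is early in both members.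

Where does the step end? The reaction energy in electronic energy between the separate, relaxed molecules of the two sides at ωB97M-V/def2-TZVP//B3LYP-D3(BJ)/def2-SVP in the gas phase for the dimethylcarbamoyl member, -46.0 kcal/mol, is higher than that for the nitro member, -49.7 kcal/mol. We close with the barriers once more: the barrier in electronic energy above the separated molecules at B3LYP-D3(BJ)/def2-SVP in the gas phase for the nitro member, 8.4 kcal/mol, is lower than that for the dimethylcarbamoyl member, 10.9 kcal/mol.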